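The forecaster could see the structures of both molecules, the bonds that change, the level and the medium. It could see no number of the calculation.

The step drawn here, read from left to right, is an allylboration of an aldehyde.

Partner A is `CO[B:7]([CH2:1]/[CH:8]=[CH:9]/Cl)OC`, which bears C1, B7, C8 and C9, and partner B is `[O:5]=[CH:4]CF`, which bears C4 and O5. In partner A, B7 bears two methoxy groups and is bound to C1. C1 is joined to C8, C8 is double bonded to C9, and C9 bears chlorine. In partner B, C4 carries a fluoromethyl group and is double bonded to O5.

Which bonds have to change? Two bonds form, C9-C4 and B7-O5, and C1-B7 breaks. C8-C1 rises to a double bond. C9-C8 drops to a single bond, and O5-C4 drops to a single bond. At the transition state the reacting atoms form a ring of six atoms, a chair.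

How high would the barrier be? The forecaster reasoned that the two methoxy groups on B7 would donate lone-pair density into boron and damp its Lewis acidity. It reasoned that the chlorine on C9 would withdraw density from that carbon and slow the carbon-carbon bond formation. The forecaster assumed that the fluoromethyl group on C4 would make the carbonyl more electrophilic and partly compensate. The forecaster inferred its barrier by weighing these effects against each other.

How would the transition state look? The forecaster expected C9-C4 to remain clearly longer than a full bond. It expected C1-B7 to be stretched only modestly from its resting length. The forecaster argued that the enhanced electrophile and the halogenated carbon would push the saddle toward the reactant side. The forecaster concluded that the transition state would sit early on the path.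

Now the height of the climb. Unless something else is named, an energy here is an electronic energy at ωB97M-V/def2-TZVP on geometries from B3LYP-D3(BJ)/def2-SVP in the gas phase, and a barrier is counted from the separated molecules. The calculation gives a barrier of 6.3 kcal/mol in electronic energy above the separated molecules at ωB97M-V/def2-TZVP//B3LYP-D3(BJ)/def2-SVP in the gas phase. The blind forecast of 16.0 kcal/mol for the barrier in electronic energy above the separated molecules at ωB97M-V/def2-TZVP//B3LYP-D3(BJ)/def2-SVP in the gas phase came out 9.7 kcal/mol too high.

What does the whole step release? Across the step stands a reaction energy of -45.5 kcal/mol in electronic energy between the separate, relaxed molecules of the two sides at ωB97M-V/def2-TZVP//B3LYP-D3(BJ)/def2-SVP in the gas phase.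

What does it cost to bring each molecule into its saddle-point shape? The electronic distortion energy of partner A at B3LYP-D3(BJ)/def2-SVP in the gas phase, 31.5 kcal/mol, is larger than that of partner B, 9.5 kcal/mol. The saddle point also carries an electronic interaction energy of -41.0 kcal/mol between the two distorted partners at the transition state at B3LYP-D3(BJ)/def2-SVP in the gas phase.

Which frontier orbitals face each other across the smaller gap? Computed values place the HOMO of partner A at -6.4 eV at B3LYP-D3(BJ)/def2-SVP and the LUMO of partner B at -1.3 eV at B3LYP-D3(BJ)/def2-SVP. The gap from the HOMO of partner B to the LUMO of partner A at B3LYP-D3(BJ)/def2-SVP, 7.9 eV, is larger than the gap from the HOMO of partner A to the LUMO of partner B at B3LYP-D3(BJ)/def2-SVP, 5.0 eV.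

What do the forming carbon-carbon contact and the carbon-boron bond look like at the saddle point? The path ends with a C9-C4 distance of 1.54 Å at the product end of the path, and the optimised structure has a C9-C4 distance of 2.34 Å at the transition state. The forecast of 2.25 Å for C9-C4 came out 0.09 Å too short, which counts as a hit.

The carbon-boron bond starts from a C1-B7 distance of 1.59 Å at the reactant end of the path and reaches a C1-B7 distance of 1.73 Å at the transition state. The forecast of 1.72 Å for C1-B7 came out 0.01 Å too short, which counts as a hit.

The boron-oxygen contact shows a B7-O5 distance of 1.60 Å, and the path ends with a B7-O5 distance of 1.37 Å at the product end of the path.

How does the path run? The path runs in two stages through a single transition state, with no minimum between them. Along the path B7-O5 changes before C1-B7, and along the path C9-C4 and C1-B7 change together.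

How far have the bonds come at the saddle point? The charges are IAO charges and the bond orders are of Wiberg's kind, in the IAO basis, at B3LYP-D3(BJ)/def2-SVP. The optimised structure has C9-C4 with a bond order of 0.25 at the transition state, B7-O5 with a bond order of 0.62 and C1-B7 with a bond order of 0.69. C9-C4 has made 26% of its change in bond order, and B7-O5 has made 56% of its change in bond order. C1-B7 has made 26% of its change in bond order. On average the three forming and breaking bonds stand at 36% of their change in bond order. On the place of the saddle point along the path, the blind forecast that the transition state would be early holds: the saddle point is early.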